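The forecaster thought first of the two molecules on the left of the arrow and of the ring on the right. As drawn, the step reads `C[N-:2][N+:3]#[C:9]c1ccc([N+](=O)[O-])cc1.OC[C:6]#[CH:8]>>C[n:2]1[n:3][c:9](-c2ccc([N+](=O)[O-])cc2)[cH:8][c:6]1CO`.

As drawn, from left to right, this step is a 1,3-dipolar cycloaddition of a nitrile imine to an alkyne.

Partner A is `C[N-:2][N+:3]#[C:9]c1ccc([N+](=O)[O-])cc1`, which bears N2, N3 and C9, and partner B is `[CH:8]#[C:6]CO`, which bears C6 and C8. In partner A, N2 bears the methyl group and a formal negative charge, N3 bears a formal positive charge, and C9 bears the nitrophenyl ring. In partner B, C8 is the terminal carbon and C6 carries the hydroxymethyl group. Two bonds form, C9-C8 and N2-C6. The product as drawn holds a five-membered ring with two adjacent nitrogens.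

What has to be known? Three things: how long the forming bonds are at the saddle point, how far along the path that point lies, and how high the climb to it is. Each of these was open to a guess from the drawing alone.

The forecaster expected a strongly exothermic step that would close the ring in one go. It reasoned that such a step should have an early transition state with both forming bonds still long. The forecaster reasoned that C9 and the unsubstituted C8 would carry the largest orbital coefficients. It expected C9-C8 to be the shorter of the two forming bonds. It expected N2-C6 to stay the longer one, at the alkyne carbon next to the hydroxymethyl group.

For the barrier, the forecaster reasoned that the nitro group would pull electron density from the dipole and lower its frontier orbitals. It thought the hydroxymethyl group would be roughly neutral electronically. It expected the lowest unoccupied orbital of the dipole to meet the highest occupied orbital of the alkyne in a reasonably good match. The forecaster judged that a reactive dipole and an acceptable alkyne partner should need no great climb from their weakly bound complex.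

Before any length can be discussed, there has to be a saddle point. The calculation locates one, with a single imaginary frequency of 348i cm-1. Along the path the bonds change in one stage.

How long is the bond between the two carbon ends there? The optimised structure has C9-C8 measuring 2.24 Å at the transition state. The forecast of 2.20 Å for C9-C8 turned out 0.04 Å too short, which counts as a hit.

And the bond from the methylated nitrogen to the alkyne? The structure also has N2-C6 measuring 2.60 Å. The forecast of 2.60 Å for N2-C6 turned out exactly right, which counts as a hit.

A length needs a yardstick. For scale, the finished ring has C9-C8 measuring 1.42 Å at the product end of the path and N2-C6 measuring 1.37 Å.

Lengths also need a second gauge. Bond orders are Wiberg bond orders in the IAO basis and charges are IAO charges, at B3LYP-D3(BJ)/def2-SVP. At the saddle point the computed structure carries a bond order of 0.25 for C9-C8 at the transition state and a bond order of 0.15 for N2-C6.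

C9-N3 and C8-C6 are drawn as triple bonds in the partners. What do they look like at this point? The same structure has a bond order of 2.03 for C9-N3 and a bond order of 2.63 for C8-C6.

How does the motion across the saddle divide? In the imaginary mode, C9-C8 makes up 74% of the stretching of the two forming bonds in the imaginary mode, and N2-C6 makes up 26% of the stretching of the two forming bonds in the imaginary mode.

How far along the path, then, does the saddle point lie? Bond by bond, C9-C8 stands at 19% of its change in bond order at the transition state, and N2-C6 stands at 12% of its change in bond order. On average the two forming bonds stand at 16% of their change in bond order. The blind forecast that the transition state would be early holds: the saddle point is early.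

Energies remain, and their convention has to be fixed before any of them can be read. Unless the sentence names something else, read every energy as electronic energy at ωB97M-V/def2-TZVP on geometries from B3LYP-D3(BJ)/def2-SVP in the gas phase and every barrier as measured from the complex of the two partners.

How much does the whole step release? The calculation arrives at a reaction energy that comes to -108.5 kcal/mol in electronic energy between the minima at the two ends of the path at ωB97M-V/def2-TZVP//B3LYP-D3(BJ)/def2-SVP in the gas phase.

What does reaching the saddle point cost each molecule? Reshaping the dipole takes 11.0 kcal/mol of electronic energy to distort partner A into its transition-state shape at B3LYP-D3(BJ)/def2-SVP in the gas phase. The alkyne side asks for 5.6 kcal/mol of electronic energy to distort partner B into its transition-state shape at B3LYP-D3(BJ)/def2-SVP in the gas phase. Against these costs stands an electronic interaction energy of -18.7 kcal/mol between the two distorted partners at the transition state at B3LYP-D3(BJ)/def2-SVP in the gas phase.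

How high is the climb from the complex? Here the step comes out with a barrier of 13.7 kcal/mol in electronic energy above the complex of the two partners at ωB97M-V/def2-TZVP//B3LYP-D3(BJ)/def2-SVP in the gas phase. The blind forecast of 12.0 kcal/mol for the barrier in electronic energy above the complex of the two partners at ωB97M-V/def2-TZVP//B3LYP-D3(BJ)/def2-SVP in the gas phase turned out 1.7 kcal/mol too low, which counts as a hit.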